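`O=[C:2]1[CH2:7]/[C:9](=C\OC(F)(F)F)[O:6]1`

Keep your eye on two bonds, C7-C9 and C2-O6, as you read this reaction: `O=[C:2]1[CH2:7]/[C:9](=C\OC(F)(F)F)[O:6]1>>O=[C:2]=[CH2:7].FC(F)(F)OC=[C:9]=[O:6]`. As drawn, from left to right, this step is a [2+2] cycloreversion of a 4-alkylidene beta-lactone to two ketenes.

What do you have on the left? One molecule, `O=[C:2]1[CH2:7]/[C:9](=C\OC(F)(F)F)[O:6]1`, built on a four-membered ring of three carbons and one oxygen. Where are the reacting atoms in it? C2 is the lactone carbon: it carries a carbonyl oxygen outside the ring and is bonded to the ring oxygen O6 and to C7. C7 is the ring's methylene carbon, with its two hydrogens. C9 carries the exocyclic double bond, and the other carbon of that double bond bears the trifluoromethoxy group.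

And on the right? Two molecules: `[CH2:7]=[C:2]=O`, the parent ketene, and `[O:6]=[C:9]=COC(F)(F)F`, a ketene with the trifluoromethoxy group on it. C2 and C7 belong to the parent ketene. C9 and O6 belong to the substituted one, where O6 is the ketene oxygen.

What is gone? C7-C9 breaks, C2-O6 breaks, and the ring is lost with them. Is any pair of atoms newly joined? None is. What you gain is a double bond in each product: C7-C2 rises to a double bond, and O6-C9 rises to a double bond.

The geometries, the harmonic frequencies and the energies all come from one level, B3LYP-D3(BJ)/def2-SVP in the gas phase; a reaction energy here is the product side's energy less the reactant side's, taken between the separate, relaxed molecules of the two sides; throughout this class one molecule becomes two; 298.15 K, every species an ideal gas at 1 atm. In electronic energy the reaction energy is 35.6 kcal/mol, in free energy 18.4 kcal/mol: this step's correction comes to -17.2 kcal/mol. By itself the entropy term is -13.4 kcal/mol: each of the two products has translation and rotation of its own, where the one reactant had a single share; the rest of the correction, -3.8 kcal/mol, is zero-point energy and thermal enthalpy. Whatever the class, over 8,144 computed steps in which one molecule becomes two, the largest with 24 non-hydrogen atoms, around a median of -15.1 kcal/mol, four in five of the corrections lie from -17.1 kcal/mol to -13.3 kcal/mol; so a step of no known class is estimated by its electronic reaction energy less 15.1 kcal/mol, with 2.0 kcal/mol as the margin. The margin is too narrow for some kinds of splitting, though, which take off about 18 kcal/mol. For the 54 steps counted in this class alone the correction has a median of -17.2 kcal/mol and spans -17.7 kcal/mol to -16.9 kcal/mol in four cases of five; this step lies inside that range. Knowing the class sharpens the estimate: take 17.2 kcal/mol off the electronic reaction energy of a further step to reach the one in free energy, margin 0.5 kcal/mol, that range's farthest reach from its median; neither margin says how accurate a reaction energy is at this level: each measures the spread of the correction. On this step the coarser rule gives 20.5 kcal/mol against 18.4 kcal/mol computed: 2.1 kcal/mol apart, outside the coarser rule's margin of 2.0 kcal/mol. The class's rule on this step: 35.6 kcal/mol less 17.2 kcal/mol gives 18.4 kcal/mol, which is the computed value to the tenth; of the two the class's rule lands nearer.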